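`[CH:5]#[N+:1][CH2-:7].CC(=O)OC[C:2]#[C:4]C`

C5-C4 and C7-C2 are the two bonds to be made in `[CH:5]#[N+:1][CH2-:7].CC(=O)OC[C:2]#[C:4]C>>CC(=O)OC[C:2]1=[C:4](C)[CH:5]=[N:1][CH2:7]1`, and C4-C2 and C5-N1 are the bonds that give up order. As drawn, from left to right, this step is a 1,3-dipolar cycloaddition of a nitrile ylide to an alkyne.

The nitrile ylide `[CH:5]#[N+:1][CH2-:7]` is a chain of three heavy atoms: C5, N1 and C7. As drawn, C5 carries one hydrogen and is joined to N1 by a triple bond. N1 carries the formal positive charge and is joined to C7 by a single bond. C7 carries two hydrogens and the formal negative charge. Hydrogen is the sole substituent on the two carbon ends of this chain.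

The alkyne `C[C:4]#[C:2]COC(C)=O` has its triple bond between C2 and C4, inside the carbon chain, so neither alkyne carbon bears a hydrogen. C4 bears a methyl group. C2 bears a methylene group, and that methylene is bonded to the single-bonded oxygen of an acetate ester. The ester group stands one carbon away from C2, and none of its bonds changes as drawn.

Each new bond joins an end of the three-atom chain to an alkyne carbon: C5-C4 forms at the carbon with the methyl group, and C7-C2 forms at the carbon with the ester-bearing methylene. N1 stands between C5 and C7 and gains no new bond to the alkyne. C4-C2 drops to a double bond, and the triple bond between C5 and N1 as drawn becomes a double bond.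

The product `CC(=O)OC[C:2]1=[C:4](C)[CH:5]=[N:1][CH2:7]1` holds a new five-membered ring of C2, C4, C5, N1 and C7, in which C5 bears one hydrogen, C7 two hydrogens, C4 the methyl group and C2 the ester-bearing methylene, and it carries no formal charges.

Counted from the separated molecules; in this class two molecules meet at the saddle point; all at B3LYP-D3(BJ)/def2-SVP, geometries and harmonic frequencies too, as ideal gases at 298.15 K and 1 atm each. Added here are the changes in zero-point energy and thermal enthalpy and the entropy term, which is minus the temperature times the change in entropy. In electronic energy 7.1 kcal/mol, in free energy 20.9 kcal/mol: this reaction's correction comes to +13.8 kcal/mol. By itself the entropy term is +13.2 kcal/mol: two molecules that moved freely are one unit at the saddle point, and that motion is now vibration. Four in five of 31 counted reactions of the class show a correction from +11.3 kcal/mol to +13.9 kcal/mol, median +12.4 kcal/mol; here it lies inside that range. A margin of 1.5 kcal/mol around the electronic barrier plus 12.4 kcal/mol took in at least four in five of these reactions: keep it for a further reaction. 7.1 kcal/mol plus 12.4 kcal/mol makes 19.5 kcal/mol; computed: 20.9 kcal/mol; the gap, 1.4 kcal/mol, lies inside the margin.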